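The structures as drawn in `C[C:5]([CH:9]=[CH2:3])=[CH2:2].c1coc(C[CH:6]=[O:7])c1>>C[C:5]1=[CH:9][CH2:3][O:7][C@H:6](Cc2ccco2)[CH2:2]1` show the diene `[CH2:3]=[CH:9][C:5](=[CH2:2])C` meeting the aldehyde `[O:7]=[CH:6]Cc1ccco1`. A methyl group sits on C5, and C6 carries the aldehyde hydrogen, the oxygen O7 and a methylene. That methylene bears the 2-furyl ring. C2-C6 and C3-O7 form and close a six-membered ring, C5-C9 rises to a double bond, and C2-C5, C9-C3 and C6-O7 each drop to a single bond. The second member pairs the same diene with `[O:7]=[CH:6]Cc1cccnc1`, and it differs in one group: the 3-pyridyl ring takes the place of the 2-furyl ring. The change lies on no atom that gains or loses a bond, and the methylene keeps the ring one carbon removed from C6.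

The forecaster reasoned that pulling electron density from C6 would make the barrier lower. It assumed that the methylene would insulate either ring from the carbonyl and leave only a weak inductive pull. It judged the 2-furyl ring close to neutral, and it expected the ring nitrogen of the 3-pyridyl member to pull slightly on C6. The forecaster concluded that the two barriers would be the same, with a slight gap that would favour the 3-pyridyl member.

The setting, unless another is named: electronic energy, ωB97M-V/def2-TZVP//B3LYP-D3(BJ)/def2-SVP, the gas phase, with a barrier measured from the separated molecules. The blind forecast that the two barriers would come out about the same does not hold: the barrier in electronic energy above the separated molecules at ωB97M-V/def2-TZVP//B3LYP-D3(BJ)/def2-SVP in the gas phase for the 2-furyl member, 22.8 kcal/mol, is lower than that for the 3-pyridyl member, 24.0 kcal/mol. In the calculation, the barrier in electronic energy above the separated molecules at ωB97M-V/def2-TZVP//B3LYP-D3(BJ)/def2-SVP in the gas phase of the 3-pyridyl member lies 1.2 kcal/mol above that of the 2-furyl member. As for the size of that gap, the blind forecast of 0.4 kcal/mol for the gap between the two barriers in electronic energy above the separated molecules at ωB97M-V/def2-TZVP//B3LYP-D3(BJ)/def2-SVP in the gas phase came out 0.8 kcal/mol too small.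

The next place to look is the transition state of each member. Both are endo, and in each the reacting atoms form a ring of six atoms. The bond that forms at C6, the carbon nearest the varied ring, is C2-C6; the bond that forms at the oxygen is C3-O7. The bond orders are of Wiberg's kind, in the IAO basis, at B3LYP-D3(BJ)/def2-SVP. Across the pair, the two members are about the same in the C2-C6 distance, the C3-O7 distance, the mean share of their change in bond order that the two forming bonds have made and the synchronicity, all at the transition state. Taking the two forming bonds one against the other, at the transition state of the 3-pyridyl member, C2-C6 is further along than C3-O7. Along the path, the transition state is central in both members.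

The path ends at the products `CC1=CCO[C@H](Cc2ccco2)C1` and `CC1=CCO[C@H](Cc2cccnc2)C1`, and for these the reaction energy in electronic energy between the separate, relaxed molecules of the two sides at ωB97M-V/def2-TZVP//B3LYP-D3(BJ)/def2-SVP in the gas phase for the 2-furyl member, -30.1 kcal/mol, and that for the 3-pyridyl member, -29.5 kcal/mol, are about the same. A second view of the barriers comes from the energies at the level of the optimised structures themselves: the barrier in electronic energy above the separated molecules at B3LYP-D3(BJ)/def2-SVP in the gas phase for the 2-furyl member, 17.8 kcal/mol, and that for the 3-pyridyl member, 18.1 kcal/mol, are about the same.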